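`COc1ccc([C:1]#[N+:5][O-:7])cc1.CS[CH:9]=[CH2:3]>>COc1ccc([C:1]2=[N:5][O:7][C@@H:9](SC)[CH2:3]2)cc1`

`[CH:1]#[N+:5][O-:7].CS[CH:9]=[CH2:3]>>CS[C@H:9]1[O:7][N:5]=[CH:1][CH2:3]1`

As drawn, from left to right, either reaction is a 1,3-dipolar cycloaddition of a nitrile oxide to an alkene.

The single change between the two structures sits on C1: the 4-methoxyphenyl member has a benzene ring bonded there, and the hydrogen member has a hydrogen atom. That ring is attached to C1 through one of its carbons, and its methoxy group stands on the ring carbon opposite that attachment. C1 is itself a reacting atom, so the varied group sits directly on an atom that takes up a new bond.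

The rest of the drawing is common to both members. Each nitrile oxide is a chain of three atoms: C1 is triple-bonded to N5, and N5 is bonded to O7, with a formal plus charge on N5 and a formal minus charge on O7. The alkene is the same molecule in both: a methylene end, C3, is double-bonded to C9, and C9 carries a hydrogen and a sulfur atom with a methyl group on it.

Two bonds form: C1-C3 joins the nitrile oxide carbon to the methylene end, and O7-C9 joins the oxygen to the sulfur-bearing carbon. In the product, C1-N5 is drawn as a double bond and C3-C9 as a single bond. Each product is a neutral ring of five atoms, running C1, N5, O7, C9, C3. C1 still holds the varied group, C9 holds the sulfur group and is a stereocentre, and C3 is a ring methylene.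

The energies at both levels rest on the geometries optimised at B3LYP-D3(BJ)/def2-SVP; a gap is called only where it is larger than 1.0 kcal/mol; the numbers compared are electronic energies in the gas phase; the two barriers have the same kind of zero: the separated molecules. At B3LYP/def2-SVP one finds a barrier of 13.1 kcal/mol for the 4-methoxyphenyl member and of 11.6 kcal/mol for the hydrogen member: the hydrogen member has the lower barrier, by 1.5 kcal/mol. At B3LYP-D3(BJ)/def2-SVP the calculation gives 6.0 kcal/mol for the 4-methoxyphenyl member and 6.6 kcal/mol for the hydrogen member: the two lie 0.6 kcal/mol apart, too close to call. Between B3LYP/def2-SVP and B3LYP-D3(BJ)/def2-SVP the two barriers move by -7.1 kcal/mol (the 4-methoxyphenyl member) and -5.0 kcal/mol (the hydrogen member); taken as the hydrogen member's barrier less the 4-methoxyphenyl member's, the gap is -1.5 kcal/mol at B3LYP/def2-SVP and +0.6 kcal/mol at B3LYP-D3(BJ)/def2-SVP, a move of 2.1 kcal/mol. With 781 pairs of 884 reactions of this class counted, the median size of a barrier's move is 7.6 kcal/mol, that of a gap's move 0.5 kcal/mol; 1.2 kcal/mol or less is the move of eight gaps in ten; the order that is called at B3LYP/def2-SVP, in 420 pairs, stands at B3LYP-D3(BJ)/def2-SVP in 353, is turned round in 8 and is too close to call in 59; this pair is among those counted. Turning to a further pair of the class, the gap at B3LYP/def2-SVP stands for the gap at B3LYP-D3(BJ)/def2-SVP, give or take 1.2 kcal/mol in eight cases of ten; a barrier by itself moves by 7.6 kcal/mol in the median, at least twice as far as a gap (0.5 kcal/mol); how true either level is lies outside these numbers. With 2.1 kcal/mol, the move of this pair's gap lies beyond the allowance of 1.2 kcal/mol; and the order that is called at B3LYP/def2-SVP cannot be called at B3LYP-D3(BJ)/def2-SVP.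

How often such an estimate holds was counted on some computed cases of the class; for further cases it may hold less often.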